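The groups on the reacting atoms can be read straight off the drawing: `CC(=O)/[CH:5]=[N+:9](/C)[CH2-:1].FC(F)(F)[CH:2]=[CH2:4]>>CC(=O)[C@H:5]1[N:9](C)[CH2:1][C@@H:2](C(F)(F)F)[CH2:4]1`. As drawn, from left to right, this step is a 1,3-dipolar cycloaddition of an azomethine ylide to an alkene.

The azomethine ylide `[CH2-:1]/[N+:9](C)=[CH:5]\C(C)=O` offers a chain of three reacting atoms: C5, N9 and C1. C5 carries one hydrogen and an acetyl group, so a ketone carbonyl stands directly next to a reacting atom. C5 is also tied to N9 by a double bond. N9 carries a methyl group and, as drawn, the positive charge. C1 is a methylene end and, as drawn, bears the negative charge. The alkene `[CH2:4]=[CH:2]C(F)(F)F` brings two reacting atoms, joined by the double bond C4-C2. C2 carries one hydrogen and the trifluoromethyl group, whose three fluorines stand on a carbon directly attached to the reacting atom. C4 is a methylene end with two hydrogens and no other group.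

Two bonds form, and the drawing says which ends meet: C5-C4 joins the acetyl-bearing carbon of the ylide to the methylene end of the alkene, and C1-C2 joins the methylene end of the ylide to the carbon with the trifluoromethyl group. C4-C2 and C5-N9 each drop to a single bond. The acetyl group and the trifluoromethyl group take no part in the bond changes as drawn.

The product `CC(=O)[C@@H:5]1[CH2:4][C@H:2](C(F)(F)F)[CH2:1][N:9]1C` holds a new five-membered ring with one nitrogen in it and no formal charges. C5 now bears the acetyl group and C2 the trifluoromethyl group, each with one hydrogen, and both are stereocentres as drawn. N9 bears the methyl group, and C1 and C4 are ring methylene groups. The transition state of this step is exo, with the acetyl carbonyl s-cis to the C5-N9 double bond.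

Geometries from B3LYP-D3(BJ)/def2-SVP; on them electronic energies in the gas phase, barriers from the complex of the two partners. From the separated molecules this step's barrier at B3LYP-D3(BJ)/def2-SVP reads -2.2 kcal/mol: the minus sign means that the saddle point lies below them; they first bind to a complex 6.6 kcal/mol below them, and from that complex the barriers here are counted. Keep basis-set superposition in mind: with a double-zeta basis, partners that sit close use each other's basis functions, so the complex and the saddle point both come out a few kcal/mol too low relative to the separated molecules. Between B3LYP-D3(BJ)/def2-SVP and ωB97M-V/def2-TZVP this step's barrier moves by +1.6 kcal/mol: from 4.4 kcal/mol to 6.0 kcal/mol. For that change the class's median is +1.5 kcal/mol over 308 steps computed alike; eight of ten lie between +0.4 kcal/mol and +2.5 kcal/mol; this step lies inside that span. Add the class's median to a barrier at B3LYP-D3(BJ)/def2-SVP: in eight of ten or more of these steps the sum lay within 1.1 kcal/mol of the barrier at ωB97M-V/def2-TZVP; on a next step of the class allow for as much. For this step the sum is 5.9 kcal/mol and the barrier at ωB97M-V/def2-TZVP 6.0 kcal/mol: 0.1 kcal/mol apart, within the allowance; taken as it is, the barrier at B3LYP-D3(BJ)/def2-SVP misses that at ωB97M-V/def2-TZVP by 1.6 kcal/mol; this step is itself among the 308 steps counted.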